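In `CCC[C:3]1=[CH:6][C@@H:7]([B:1](OC)OC)[CH:9]=[CH:5]1>>CCC[C:3]1=[CH:5][C@H:9]([B:1](OC)OC)[CH:7]=[CH:6]1` the bond to make is B1-C9 and the bond to break is B1-C7. As drawn, from left to right, this step is a [1,5]-sigmatropic shift of a boryl group around a cyclopentadiene ring. The two sides of this step are mirror images of one molecule, which a drawing without stereo marks does not show: the step is degenerate. The starting material is a five-membered carbon ring with a propyl chain on C3. C3 carries that chain and is double-bonded to C6, and C9 is double-bonded to C5. C7 is the one ring carbon with four single bonds: it holds a hydrogen and the boron B1, and B1 in turn carries two methoxy groups. C9 stands next to C7 in the ring and holds a hydrogen, and this is the carbon that the boron has to reach. Shifting the boron to that neighbouring ring carbon also rearranges the double bonds. C9-C5 drops to a single bond and C3-C6 drops to a single bond, while C7-C6 rises to a double bond and C5-C3 rises to a double bond. In the product, C9 is the ring carbon with four single bonds, bearing a hydrogen and the boron group, and C7 now bears a hydrogen alone. Barriers from the reactant at its lowest located minimum, in electronic energy, in the gas phase, on geometries optimised at B3LYP-D3(BJ)/def2-SVP. The barrier of this step: 14.3 kcal/mol at B3LYP-D3(BJ)/def2-SVP; 16.3 kcal/mol at B3LYP-D3(BJ)/def2-TZVP; the move, +2.0 kcal/mol. Over 61 steps of the class, computed alike, that change has a median of +0.7 kcal/mol; its middle eight tenths run from +0.3 kcal/mol to +1.1 kcal/mol: this step lies over the upper end of that span. For a next step computed alike expect the barrier at B3LYP-D3(BJ)/def2-TZVP within 0.4 kcal/mol of its barrier at B3LYP-D3(BJ)/def2-SVP plus the class's median: eight of ten or more of the counted steps lay inside. If nothing is added, this step's barrier at B3LYP-D3(BJ)/def2-SVP is 2.0 kcal/mol off the one at B3LYP-D3(BJ)/def2-TZVP; the class's median added gives a sum of 15.0 kcal/mol, 1.3 kcal/mol away: outside the allowance. This step is one of the 61 steps counted.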